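The nitrile oxide `N#C[C:8]#[N+:5][O-:1]` carries a cyano group on C8, which stands at one end of the chain of reacting atoms C8, N5 and O1. C8 is joined to N5 by a triple bond; N5 bears a formal positive charge and O1, at the other end of the chain, a formal negative charge. The alkyne `COC(=O)[C:4]#[C:3]C(F)(F)F` has no hydrogen on either carbon of its triple bond: C4 bears a methyl ester group through the carbonyl carbon, and C3 bears a trifluoromethyl group. The two molecules are drawn as giving `COC(=O)[c:4]1[c:8](C#N)[n:5][o:1][c:3]1C(F)(F)F`. As drawn, from left to right, this step is a 1,3-dipolar cycloaddition of a nitrile oxide to an alkyne.

Neither reactant contains a ring as drawn. The cyano group, the ester group and the trifluoromethyl group stand outside the bond changes, and each stays on the carbon that bears it in the reactant. Two bonds form, both between the two molecules. C8-C4 joins the cyano-bearing end of the nitrile oxide to the ester-bearing carbon of the alkyne. O1-C3 joins the oxygen end of the nitrile oxide to the carbon with the trifluoromethyl group. With the product written in localised bonds, C8-N5 drops from a triple bond to a double bond, and C4-C3 likewise drops from a triple bond to a double bond. N5-O1 is drawn as a single bond on both sides. The formal charges on N5 and O1 are absent from the product. What is new in the product is a five-membered ring of three carbons, one nitrogen and one oxygen, with the nitrogen and the oxygen adjacent.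

Counted from the separated molecules; in this class two molecules meet at the saddle point; all at B3LYP-D3(BJ)/def2-SVP, geometries and harmonic frequencies too, as ideal gases at 298.15 K and 1 atm each. From electronic to Gibbs free energy a barrier adds three changes: zero-point energy, thermal enthalpy, and entropy times minus the temperature. A correction of +12.2 kcal/mol leads from 9.4 kcal/mol in electronic energy to 21.6 kcal/mol in free energy. The entropy term alone comes to +12.7 kcal/mol: at the saddle point two molecules move as one unit, and free motion has turned into vibration. 118 reactions counted for the class: a median correction of +13.4 kcal/mol, four in five between +11.8 kcal/mol and +15.2 kcal/mol; here it lies inside that range. Adding 13.4 kcal/mol to the electronic barrier of each of these reactions gave the one in free energy to within 1.8 kcal/mol in at least four cases in five: the margin to keep. For this reaction the sum is 22.8 kcal/mol, the computed barrier 21.6 kcal/mol: a gap of 1.2 kcal/mol, inside the margin.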